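Which bonds have to be made and broken in `O[C:2](O)=[O:4].O[CH2:7][CH2:3][OH:9]>>O[C:2](O)([OH:4])[CH2:7]O.[O:9]=[CH2:3]`, and what barrier does this step carry? In this step, as in every member of its class, a carbon-carbon bond forms, a hydrogen-oxygen bond forms, a carbon-carbon bond breaks, a hydrogen-oxygen bond breaks, a carbon-oxygen single bond becomes a double bond and a carbon-oxygen double bond becomes a single bond; the members are steps that start from two molecules, all from a public data set and recomputed here. The sorting looks at the changing bonds and at which of them share an atom, at nothing beyond in the molecules; the members hold up to 10 non-hydrogen atoms. The bonds to be made are C7-C2 and H9-O4; the bonds to be broken are C7-C3 and O9-H9. The two molecules are carbonic acid, `[O:4]=[C:2](O)O`, and ethylene glycol, `O[CH2:7][CH2:3][OH:9]`. In carbonic acid, C2 bears two hydroxyl groups and is double-bonded to O4. Ethylene glycol is a chain of two methylene carbons, C7 and C3, joined by the bond that is to be broken; C7 bears a hydroxyl group of its own, and C3 bears the hydroxyl oxygen O9, whose hydrogen is H9. H9 moves from O9 to O4, C2-O4 drops to a single bond, and C3-O9 rises to a double bond. At the saddle point the reacting atoms form a ring of six atoms: C7, C2, O4, H9, O9 and C3. The products are formaldehyde, `[CH2:3]=[O:9]`, with C3 as its carbonyl carbon and O9 as its carbonyl oxygen, and `O[CH2:7][C:2](O)(O)[OH:4]`, in which C2 now bears three hydroxyl groups and the methylene carbon C7.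
On geometries from B3LYP-D3(BJ)/def2-SVP throughout: electronic energies in the gas phase, with barriers from the separated molecules. From B3LYP/def2-SVP to B3LYP-D3(BJ)/def2-SVP this step's barrier goes from 76.3 kcal/mol to 69.7 kcal/mol: by -6.6 kcal/mol. Eight of ten of the 119 steps of its class computed alike show a move between -8.1 kcal/mol and -5.0 kcal/mol, with a median of -6.4 kcal/mol: this step lies inside that span. For a next step of this class computed alike, add the class's median to its barrier at B3LYP/def2-SVP and allow 1.7 kcal/mol either way for the barrier at B3LYP-D3(BJ)/def2-SVP: eight of ten or more of the counted steps lay inside. Left as it stands, this step's 76.3 kcal/mol at B3LYP/def2-SVP lies 6.6 kcal/mol from its barrier at B3LYP-D3(BJ)/def2-SVP; the sum with the median, 69.9 kcal/mol, is 0.2 kcal/mol off, within the allowance. This step is itself among the 119 steps counted.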